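`C[S@@:9]([CH2:7][CH3:2])=[N:1]S(=O)(=O)c1cccc(Cl)c1`

Let us start at the board with what is drawn. Sulfur S9 carries a methyl group, an ethyl group and a double bond to nitrogen N1. The ethyl group is bound through C7, and its terminal carbon C2 holds the hydrogen H2. N1 bears an arylsulfonyl group, and the ring of that group has a chlorine meta to the sulfonyl. We write the step like this: `C[S@@:9]([CH2:7][CH3:2])=[N:1]S(=O)(=O)c1cccc(Cl)c1>>[CH2:2]=[CH2:7].C[S:9][NH:1]S(=O)(=O)c1cccc(Cl)c1`.

Reading across the arrow, H2-N1 forms, H2-C2 breaks and C7-S9 breaks. C2-C7 rises to a double bond, N1-S9 drops to a single bond, and the sulfur keeps its methyl group and its nitrogen. As drawn, from left to right, this step is a syn elimination of a sulfilimine over five centres, the nitrogen taking the beta hydrogen, giving an alkene and a sulfenamide.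

What should we look for before any numbers? The forecaster pictured N1 as an internal base that pulls H2 off C2 as C7-S9 stretches. The arylsulfonyl group should make that nitrogen a weaker base, and that should push the barrier up somewhat. Ethylene would bring no substituents to the new double bond, so no help should come from the alkene side. The forecaster reasoned that losing a carbon-sulfur bond and a carbon-hydrogen bond while gaining a carbon-carbon pi bond and a nitrogen-hydrogen bond would leave the balance mildly uphill. It expected a positive reaction energy.

Now we need a convention on the board: unless something else is named, an energy here is an electronic energy at ωB97M-V/def2-TZVP on geometries from B3LYP-D3(BJ)/def2-SVP in the gas phase, and a barrier is counted from the reactant at its lowest located minimum. The calculation arrives at a barrier of 34.6 kcal/mol in electronic energy above the reactant at its lowest located minimum at ωB97M-V/def2-TZVP//B3LYP-D3(BJ)/def2-SVP in the gas phase. The blind forecast of 28.0 kcal/mol for the barrier in electronic energy above the reactant at its lowest located minimum at ωB97M-V/def2-TZVP//B3LYP-D3(BJ)/def2-SVP in the gas phase came out 6.6 kcal/mol too low.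

We can start the count somewhere else too. The path from the saddle point runs down to a minimum of its own on the reactant side. Counting from there, we write a barrier of 34.4 kcal/mol in electronic energy above the minimum at the reactant end of the path at ωB97M-V/def2-TZVP//B3LYP-D3(BJ)/def2-SVP in the gas phase.

Next we change the method and leave the structures alone. Keeping the structures of the saddle point and of the minima on both sides as B3LYP-D3(BJ)/def2-SVP gave them, the barrier in electronic energy above the reactant at its lowest located minimum in the gas phase is 23.0 kcal/mol at B3LYP-D3(BJ)/def2-SVP, 30.4 kcal/mol at M06-2X/6-31G(d), 31.0 kcal/mol at PBE0-D3(BJ)/def2-TZVP, 33.8 kcal/mol at ωB97X-D/def2-TZVP and 34.6 kcal/mol at ωB97M-V/def2-TZVP.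

Let us take these one at a time against the method that supplied the geometries. In electronic energy in the gas phase, the change from B3LYP-D3(BJ)/def2-SVP to M06-2X/6-31G(d)//B3LYP-D3(BJ)/def2-SVP raises the barrier, counted from the reactant at its lowest located minimum, by 7.4 kcal/mol. The second comparison runs the same way: in electronic energy in the gas phase, the change from B3LYP-D3(BJ)/def2-SVP to PBE0-D3(BJ)/def2-TZVP//B3LYP-D3(BJ)/def2-SVP raises the barrier, counted from the reactant at its lowest located minimum, by 8.0 kcal/mol. We repeat it once more, and in electronic energy in the gas phase, the change from B3LYP-D3(BJ)/def2-SVP to ωB97X-D/def2-TZVP//B3LYP-D3(BJ)/def2-SVP raises the barrier, counted from the reactant at its lowest located minimum, by 10.8 kcal/mol.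

Where does the step lead? The path closes with a reaction energy in electronic energy between the minima at the two ends of the path at ωB97M-V/def2-TZVP//B3LYP-D3(BJ)/def2-SVP in the gas phase that comes to 1.8 kcal/mol. We also have a reaction energy in electronic energy between the minima at the two ends of the path at B3LYP-D3(BJ)/def2-SVP in the gas phase that comes to -5.8 kcal/mol. We then write a reaction energy in electronic energy between the separate, relaxed molecules of the two sides at ωB97M-V/def2-TZVP//B3LYP-D3(BJ)/def2-SVP in the gas phase that comes to 6.2 kcal/mol. The blind forecast of 6.0 kcal/mol for the reaction energy in electronic energy between the separate, relaxed molecules of the two sides at ωB97M-V/def2-TZVP//B3LYP-D3(BJ)/def2-SVP in the gas phase came out 0.2 kcal/mol too low, which counts as a hit.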